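The bonds to be made and broken are those of `Cc1ccc(/[CH:2]=[S+:7]/[O-:6])cc1.FC(F)(F)[C:4]#[CH:3]>>Cc1ccc([C@@H:2]2[S:7][O:6][C:4](C(F)(F)F)=[CH:3]2)cc1`: C2-C3 forms, O6-C4 forms, C2-S7 drops to a single bond and C3-C4 drops to a double bond, while none breaks outright as drawn. One partner, `Cc1ccc(/[CH:2]=[S+:7]/[O-:6])cc1`, is built around the three-atom chain C2, S7, O6. C2 is double-bonded to S7, which carries a formal positive charge, and O6, singly bonded to S7, carries a formal negative charge. C2 bears one hydrogen and a para-tolyl group, and as drawn this group stands trans to O6 across the double bond. The other partner, `[CH:3]#[C:4]C(F)(F)F`, is a terminal alkyne: C3 carries one hydrogen, and C4 carries the trifluoromethyl group. At the transition state the reacting atoms C2, S7, O6, C4 and C3 form a ring of five atoms. The product, `Cc1ccc([C@H:2]2[CH:3]=[C:4](C(F)(F)F)[O:6][S:7]2)cc1`, is a five-membered ring whose atoms run in the order C2, S7, O6, C4, C3. S7-O6 is drawn as a single bond in both the partner and the product, and the product carries no formal charges. Within the ring, sulfur stands between C2 and oxygen, and the one ring double bond joins C3 and C4. The trifluoromethyl group ends up on C4, the ring carbon next to oxygen, and the hydrogen of the alkyne stays on C3, the ring carbon next to C2. C2 keeps its hydrogen and its para-tolyl group, and it is a stereocentre in the product, with S7 and C3 as its two ring neighbours.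

This reaction's class has a card, which rests on 44 reactions of our own computing; each is, as drawn, a 1,3-dipolar cycloaddition of a sulfine (a thiocarbonyl oxide) to an alkyne, and has a path that joins its two ends; all of them are computed here along the path that bonds the substituted carbon of the alkyne to the oxygen end of the dipole, and vary in the group trans to the oxygen on the thiocarbonyl S-oxide's hydrogen-bearing carbon and in the group on the triple bond; of this reaction the same holds, and the card was counted without it. At ωB97M-V/def2-TZVP//B3LYP-D3(BJ)/def2-SVP in the gas phase, all energies are electronic; a barrier counts from the separated molecules. The card's barriers have a median of 17.9 kcal/mol, which is the card's estimate for this reaction; eight of ten lie between 15.9 kcal/mol and 20.4 kcal/mol. How far such an estimate carries, the members show: left out in turn and given the median of the others, they are missed by 1.3 kcal/mol on the mean; for 75% of them the estimate lies within two kcal/mol. This reaction's calculated barrier is 16.8 kcal/mol. Against the card's middle eight tenths this barrier lies inside the span. The estimate missed by 1.1 kcal/mol, too high; that is about as large as the card's mean error of 1.3 kcal/mol. At the saddle point, C2-C3: between 2.06 Å and 2.24 Å in eight of ten of the card's reactions, 2.10 Å in their median, which is the estimate, 2.25 Å in the calculation, 0.15 Å apart; O6-C4: between 2.13 Å and 2.42 Å in eight of ten of the card's reactions, 2.36 Å in their median, which is the estimate, 2.08 Å in the calculation, 0.28 Å apart. Of the two forming bonds the estimate makes O6-C4 the longer; in the calculation it is C2-C3: the wrong way round. Judged by how far the bond changes have come, the transition state is early.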